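At the reactant end of the path stands the molecule as drawn on the left of `CO[C:3]1=[C:2](COC(C)=O)[CH2:4][S:6](=O)(=O)[CH2:7]1>>CO[C:3]([C:2](COC(C)=O)=[CH2:4])=[CH2:7].O=[S:6]=O`. The starting molecule is a five-membered ring. Its atoms run from S6 to C4, on to C2 and C3, then to C7 and back to S6. S6 carries two oxygen atoms and sits between the two methylene carbons C4 and C7. Across the ring from S6 lies the carbon-carbon double bond between C2 and C3. C2 bears an acetoxymethyl group and C3 bears a methoxy group. The two methylene carbons therefore have different neighbours: C4 is joined to the carbon with the acetoxymethyl group, C7 to the carbon with the methoxy group.

The step drawn here, read from left to right, is a cheletropic loss of sulfur dioxide from a 3-sulfolene to a diene.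

Reading the two sides against each other gives the list of changes. C4-S6 breaks and C7-S6 breaks, and S6 leaves with its two oxygen atoms as a separate molecule. C4-C2 rises to a double bond, C3-C7 rises to a double bond, and C2-C3 drops to a single bond. On the right, no ring remains: the four carbons C4, C2, C3 and C7 form an open chain, and the methoxy and acetoxymethyl groups stay on the carbons that held them in the ring.

The drawing leaves several things open. How high is the summit of the path? Where along the path does the transition state lie? And do the two bonds to S6 change together or one after the other?

Unless something else is named, an energy here is an electronic energy at B3LYP-D3(BJ)/def2-SVP in the gas phase, and a barrier is counted from the minimum at the reactant end of the path. Bond orders are Wiberg bond orders in the IAO basis.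

On the climb, the two bonds to S6 are the place to look: at 25% of the stretch of the path in which the bonds change the electronic energy at B3LYP-D3(BJ)/def2-SVP in the gas phase is 9.7 kcal/mol above the minimum at the reactant end of the path, with C4-S6 at 2.11 Å (bond order 0.55), C7-S6 at 1.94 Å (0.64).

The next thing to look at is the summit itself. The calculation gives a 13.9 kcal/mol barrier in electronic energy above the minimum at the reactant end of the path at B3LYP-D3(BJ)/def2-SVP in the gas phase. Beside it stands a 28.0 kcal/mol barrier in electronic energy above the minimum at the reactant end of the path at ωB97M-V/def2-TZVP//B3LYP-D3(BJ)/def2-SVP in the gas phase.

As for the place of the summit, the transition state comes at 47% of the stretch of the path in which the bonds change, and judged by how far the bond changes have come, the transition state is central. As for the profile between the two ends, the path has a single stage.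

That leaves the question of the two bonds to S6, taken one at a time. In the computed path, C4-S6 is half changed at 42% of the stretch of the path in which the bonds change, and C7-S6 is half changed at 57% of that stretch. Turning to the summit's structure, at the transition state, C7-S6 is less advanced than C4-S6.

What remains of the two bonds to S6 on the other side of the summit? The calculation finds that at 98% of the stretch of the path in which the bonds change the electronic energy at B3LYP-D3(BJ)/def2-SVP in the gas phase is 1.8 kcal/mol above the minimum at the reactant end of the path, with C4-S6 at 2.88 Å (bond order 0.04), C7-S6 at 2.60 Å (0.14). The point at 98% of that stretch is not the path's end: its energy stands 6.8 kcal/mol above the minimum at the product end of the path. The step has a reaction energy of -5.0 kcal/mol in electronic energy between the minima at the two ends of the path at B3LYP-D3(BJ)/def2-SVP in the gas phase. The def2-SVP basis is too small for the bonds of oxidised sulfur. With the geometries unchanged, a better level, ωB97M-V/def2-TZVP, gives this step a reaction energy of +9.5 kcal/mol. In electronic energy the step is therefore uphill, not downhill.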